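`Cc1cc(C)c(c(c1)C)N1CCn2c1n[c:5](CC)[c:4]2[C:1]([N:7]([CH2:6]CCC)[CH2:2]C)=[O:3]`

The bond that turns here joins the carbonyl carbon C1 to the nitrogen N7 in `Cc1cc(C)c(c(c1)C)N1CCn2c1n[c:5](CC)[c:4]2[C:1]([N:7]([CH2:6]CCC)[CH2:2]C)=[O:3]`. The step is a rotation around the carbon-nitrogen bond of a tertiary amide. N7 carries an ethyl group through C2 and an unbranched butyl group through C6, and these two chains sit on either side of the axis. C1 holds O3 and the ring carbon C4. C4 belongs to an aromatic five-membered ring with two nitrogens, and its ring neighbour C5 bears an ethyl group. That ring is fused to a second five-membered ring with two methylene carbons, whose other nitrogen carries a phenyl ring with methyl groups at both ortho positions and at the para position. The origin of the energies and coordinates is OrbMol v2 (a neural network potential). The drawing leaves several questions open. Which chain lies on the side of O3 at each end of the motion? How far does C1-N7 stretch on the way up? Does N7 keep its three bonds in one plane? Which other bonds take part, and how does the carbonyl group sit against the aromatic ring? What does the passage cost?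

The path has three points: the outset, the top and the finish. The side of O3 is held by C2 at the outset and by C6 at the finish. Two dihedral angles follow the chains around the axis. The dihedral angle O3-C1-N7-C6 runs from about 145° through 52° at the top to about 5°. The dihedral angle O3-C1-N7-C2 moves from about 0° through -77° at the top to about -150°. At the top C2 and C6 straddle the carbonyl plane and lean toward O3. The bonds and angles at the axis give the next part of the picture. At the outset C1-N7 is 1.38 Å, at the top 1.44 Å, at the finish 1.37 Å. At the top the total of the bond angles around N7 comes to about 335°; it is 351° at the outset and 356° at the finish. The motion reaches beyond the axis on both sides. N7-C2 turns as well on the way, and a turn about C1-C4 comes with the motion. The departure from flat about C1-C4 goes from about 40° at the outset to about 15° at the top and to about 40° at the finish. OrbMol v2 was trained to match ωB97M-V in def2-TZVPD. C1-O3 is 1.22 Å at all three points. Numbers mean gas-phase electronic energy, counted from the starting form. The passage takes a climb of 10.8 kcal/mol to the saddle point. The path was traced from a single starting conformer. The end lies 2.3 kcal/mol above the start, which leaves 8.5 kcal/mol for the reverse step. Only one of the two paths over the top was calculated.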